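Question: for the rearrangement `[H]/N=C(C)\[CH:6]=[CH:3]/[O:7][C:4](=O)O>>[H]/N=C(/C)[CH:6]([C:4](=O)O)[CH:3]=[O:7]`, what would one forecast from the structures alone for the barrier, for the two key distances at the saddle point and for the position of that saddle point, and what does the calculation give?

On seeing the structures, the forecaster thought of a shift of the carboxyl carbon from oxygen to carbon across the enol double bond. The drawn structures say this much. In the reactant `[H]/N=C(C)\[CH:6]=[CH:3]/[O:7][C:4](=O)O` the carbon C4 hangs on the oxygen O7, and O7 sits on C3, which is doubly bonded to C6. In the product `[H]/N=C(/C)[CH:6]([CH:3]=[O:7])[C:4](=O)O` the carbon C4 stands on C6, and C3 carries an aldehyde oxygen. C4-C6 forms and C4-O7 breaks. C3-O7 rises to a double bond, and C3-C6 drops to a single bond. The reacting atoms C4, O7, C3 and C6 form a ring of four atoms at the transition state.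

The forecaster reasoned that a migration through such a four-centre arrangement would be geometrically awkward, since the migrating carbon would have to bridge both termini at once. It reasoned that the orbital overlap would be poor. The forecaster thought that the imine group next to C6 might help by stabilising charge developing there, and that the motion would have some character of an attack of the enol carbon on the electrophilic carbonate carbon. Even with that help, a high barrier was expected, of the kind the forecaster judged typical of four-centre rearrangements. For the geometry, the forecaster pictured the breaking bond as stretched beyond its equilibrium value. The forming bond was expected to be still long, and the forecaster argued that it should be the longer of the two, since distances between two carbons would be inherently longer than those between carbon and oxygen. The forecaster assumed that both bonds would be about equally developed, so the saddle point was guessed to be central.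

Now the calculation, starting with the geometry. The optimised saddle point has a single imaginary frequency of 728i cm-1, and the path has a single stage. The new bond comes first in this answer: the saddle point shows a C4-C6 distance of 2.12 Å at the transition state, against a C4-C6 distance of 1.52 Å at the product end of the path. The blind forecast of 2.15 Å for C4-C6 at the transition state was 0.03 Å too long, which counts as a hit. The bond to oxygen starts from a C4-O7 distance of 1.35 Å at the reactant end of the path and stands at a C4-O7 distance of 1.69 Å at the transition state. On this second distance, the forecast of 1.95 Å for C4-O7 was 0.26 Å too long.

How far have the bonds come? A convention is needed here: the charges are IAO charges and the bond orders are of Wiberg's kind, in the IAO basis, at B3LYP-D3(BJ)/def2-SVP. On that footing, C4-C6 has made 37% of its change in bond order at the transition state, and C4-O7 has made 49% of its change in bond order. The average is given as well: the two forming and breaking bonds have made 43% of their change in bond order on average. The two bonds that only change their order appear as C3-O7 with a bond order of 1.48 and C3-C6 with a bond order of 1.27. The same analysis yields a synchronicity of 0.87 at the transition state. As to where the saddle point lies, the blind forecast that the transition state would be central holds: the saddle point is central.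

What remains is the height. For the energies, the level is M06-2X/def2-TZVP//B3LYP-D3(BJ)/def2-SVP in the gas phase and the energies are given in electronic energy, unless something else is named; a barrier is counted from the minimum at the reactant end of the path. The two ends of the path are separated by a 3.0 kcal/mol reaction energy in electronic energy between the minima at the two ends of the path at M06-2X/def2-TZVP//B3LYP-D3(BJ)/def2-SVP in the gas phase. The climb to the four-membered saddle point comes out as a barrier of 67.1 kcal/mol in electronic energy above the minimum at the reactant end of the path at M06-2X/def2-TZVP//B3LYP-D3(BJ)/def2-SVP in the gas phase. The blind forecast of 44.0 kcal/mol for the barrier in electronic energy above the minimum at the reactant end of the path at M06-2X/def2-TZVP//B3LYP-D3(BJ)/def2-SVP in the gas phase was 23.1 kcal/mol too low.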